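The problem as set concerns the step `[H]/N=[C:4](\[N:6]=[C:9]=[O:1])[C:8](=C)C>>[O+:1]#[C-:9].C=[C:8](C)[N:6]=[C:4]=N`, in which the reactant `[H]/N=C(\N=C=O)C(=C)C` gives `[C-]#[O+]` and `C=C(C)N=C=N`. How high is the barrier, and what is the reaction energy? The RGD1 data set gives the saddle point and the energies: electronic energies at B3LYP-D3/TZVP in the gas phase, each side as the set optimised it, each molecule on its own. Ours, on the set's geometries, are the bond orders (Wiberg, IAO basis) and the IAO charges, at B3LYP-D3(BJ)/def2-SVP. The set assigned the saddle point to this reaction with a trained classifier, and it reports no path followed from it at a DFT level.

The solution begins with the drawn structures. In the reactant, N6 is bonded to C4 and to the isocyanate carbon C9, and C4 bears the isopropenyl carbon C8. In the products, C9 and O1 make up carbon monoxide, and C8 is bonded to N6. Hence N6-C9 breaks, C4-C8 breaks and C8-N6 forms. The questions for a solver are what this exchange costs and where the three atoms around N6 stand at the saddle point.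

The forecaster reasoned that cleaving N6-C9 alone would leave a nitrene-like nitrogen and would be very costly. It reasoned that the shift of the isopropenyl group would repay only part of that cost. The forecaster thought the pi system of the migrating carbon could bridge C4 and N6, and that this would bring the barrier down somewhat. For the geometry, the forecaster pictured C8 in a three-membered bridge over the bond between C4 and N6, so that C8-N6 should be partly formed. It expected N6-C9 to be strongly stretched from its cumulene value.

For the energy of the saddle point, the data set reports a barrier of 88.0 kcal/mol above the reactant. On this quantity, the blind forecast of 87.0 kcal/mol for the barrier lies 1.0 kcal/mol under the calculated value and counts as a hit. The two sides differ by a 22.0 kcal/mol reaction energy. The back reaction has a 66.0 kcal/mol reverse barrier above the separate products.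

The optimised saddle point has lengths of 1.92 Å for C8-N6 and 1.92 Å for N6-C9 and 1.62 Å for C4-C8 at the transition state. The forecast of 1.90 Å for C8-N6 is 0.02 Å shorter than the calculated value and counts as a hit. As to the bond to the departing carbon monoxide, the forecast of 1.95 Å for N6-C9 is 0.03 Å longer than the calculated value and counts as a hit. How far has each bond come in bond order? N6-C9 stands at 74% of its change in bond order, while C8-N6 stands at 31% of its change in bond order and C4-C8 stands at 32% of its change in bond order. Over the three of them, the three forming and breaking bonds have made 46% of their change in bond order on average.

Answer: a barrier of 88.0 kcal/mol above the reactant at B3LYP-D3/TZVP; a reaction energy of 22.0 kcal/mol at B3LYP-D3/TZVP.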